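`C/[N:9]=[N+:2](\C)[N-:7]c1cc(F)cc(F)c1.Br[C:1]#[CH:8]`

Start with the ring in which the bonds change: five atoms, N9, N2 and N7 from one partner, C1 and C8 from the other. You can read them off the reaction as drawn: `C/[N:9]=[N+:2](\C)[N-:7]c1cc(F)cc(F)c1.Br[C:1]#[CH:8]>>C[N:9]1[N:2](C)[N:7](c2cc(F)cc(F)c2)[C:1](Br)=[CH:8]1`. As drawn, from left to right, this step is a 1,3-dipolar cycloaddition of an azimine to an alkyne.

Take the left side atom by atom. The chain of three nitrogens runs N9, N2, N7. N9 carries a methyl group and is drawn with a double bond to N2. N2 carries the second methyl group and the formal positive charge. N7 carries the formal negative charge and the phenyl ring with its two fluorines. In the other partner, C1 carries the bromine, C8 carries the hydrogen, and the two are joined by a triple bond.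

Now look at the right side of the arrow. You see that two bonds form, N9-C8 and N7-C1, and the chain of nitrogens and the two carbons close into one ring. N9-N2 drops to a single bond. C8-C1 is drawn as a double bond there, with the bromine on C1 and the hydrogen on C8. N7 keeps its phenyl ring, each methyl group stays on its nitrogen, and the formal charges have gone from the drawing. So each end of the chain meets one carbon: N9 meets C8, and N7 meets C1.

From here on you need the calculation. Barriers are counted from the complex of the two partners; unless something else is named they are given in electronic energy, in the gas phase, at B3LYP-D3(BJ)/def2-SVP. By bond order is meant the Wiberg bond order in the IAO basis.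

How far apart do N9 and C8 stand on the way up, and N7 and C1? 25% into the stretch of the path in which the bonds change, the electronic energy at B3LYP-D3(BJ)/def2-SVP in the gas phase stands at 15.7 kcal/mol above the complex of the two partners; N9-C8 is 2.17 Å long (bond order 0.24), N7-C1 is 2.47 Å long (0.14).

Where does the transition state lie? The transition state lies at 36% of the stretch of the path in which the bonds change. How far have the bond changes come by then? Judged by how far the bond changes have come, the transition state is early. The path runs in one stage.

How high is the barrier? The calculation gives a 17.2 kcal/mol barrier in electronic energy above the complex of the two partners at B3LYP-D3(BJ)/def2-SVP in the gas phase. Beside it, note a 20.0 kcal/mol barrier in electronic energy above the complex of the two partners at ωB97M-V/def2-TZVP//B3LYP-D3(BJ)/def2-SVP in the gas phase.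

Now turn to N9-C8 and N7-C1 once more, the two new bonds. 100% into the stretch of the path in which the bonds change, the electronic energy at B3LYP-D3(BJ)/def2-SVP in the gas phase stands at 35.5 kcal/mol below the complex of the two partners; N9-C8 is 1.42 Å long (bond order 1.10), N7-C1 is 1.54 Å long (0.93). Note that at 100% of that stretch the path is not yet at its end: the energy there lies 11.3 kcal/mol above the minimum at the product end of the path. The calculation finds a -46.8 kcal/mol reaction energy in electronic energy between the minima at the two ends of the path at B3LYP-D3(BJ)/def2-SVP in the gas phase.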